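`CC(C)(C)[C:1](=O)[O:5]/[C:7](C)=[N:3]/C`

A tert-butyl group stands on the carbonyl carbon C1, a methyl group on C7 and a second methyl group on N3 in the step `CC(C)(C)[C:1](=O)[O:5]/[C:7](C)=[N:3]/C>>CC(C)(C)[C:1](=O)[N:3](C)[C:7](C)=[O:5]`.

The step drawn here, read from left to right, is a Mumm rearrangement.

What is the reactant? The molecule `C/[N:3]=[C:7](\C)[O:5][C:1](=O)C(C)(C)C` is an imidate whose oxygen O5 carries the acyl group of C1. O5 links C1 to C7, and C7 has a double bond to N3. Along this chain, C1 and N3 stand three bonds apart.

What is the product? The molecule `C[C:7](=[O:5])[N:3](C)[C:1](=O)C(C)(C)C` is an imide, in which N3 stands between the two carbonyl carbons C1 and C7.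

Which bonds change between these two structures? C1 passes from O5 to N3: N3-C1 forms and O5-C1 breaks. At C7, the bond C7-O5 rises to a double bond and C7-N3 drops to a single bond.

Every barrier is taken from the reactant at its lowest located minimum; the level is B3LYP-D3(BJ)/def2-SVP throughout, and the kind of energy is electronic; every structure stays as optimised in the gas phase; a solvent model changes the energy alone.

This step has a barrier of 16.8 kcal/mol in a conductor-like polarizable continuum model of acetonitrile and one of 16.6 kcal/mol in the SMD (solvation model based on density) continuum model of acetonitrile, and the shift is -0.2 kcal/mol.

Taking the 155 counted steps of the class together, the median shift of the barrier is -0.5 kcal/mol; eight of ten lie between -0.8 kcal/mol and -0.3 kcal/mol; this step belongs to those counted and lies above that span.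

Should a further step of the class come up, the estimate of the barrier in the SMD model of acetonitrile is the value in the conductor-like model of acetonitrile less 0.5 kcal/mol; the margin on that is 0.3 kcal/mol (so far does the span reach from its median); what the margin covers is the shift's spread among the counted steps, not a model's error; more than half of the median shift is margin here (0.3 kcal/mol of 0.5 kcal/mol): the direction carries to a further step, the size much less so.

Carried out on this step, the rule gives 16.8 kcal/mol less 0.5 kcal/mol, that is 16.3 kcal/mol, and the calculation in the SMD model of acetonitrile has 16.6 kcal/mol, a distance of 0.3 kcal/mol, inside the margin; without the 0.5 kcal/mol of the rule the gap is 0.2 kcal/mol, the smaller of the two: here the 0.5 kcal/mol takes the estimate further off; a step past the span's end nearer the median may still be inside the margin, which goes by the longer side.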